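Look at what stands on the board: `Cl[C:8]#[N+:1][N-:6]c1ccccc1` and `C/[CH:5]=[CH:2]/CO`. A chlorine sits on C8 and a phenyl ring sits on N6, with N1 between them. In the partner, a methyl group sits on C5 and a hydroxymethyl group sits on C2, and you can see a double bond joining C5 to C2. What must happen? C8 and N6 each have to bond to one of the two alkene carbons, and the product is a ring of five atoms. How many ways can you pair them? Two, and each gives you a different product.

Take path 2, `Cl[C:8]#[N+:1][N-:6]c1ccccc1.C/[CH:5]=[CH:2]/CO>>C[C@@H:5]1[N:6](c2ccccc2)[N:1]=[C:8](Cl)[C@H:2]1CO`. Here C8-C2 forms and N6-C5 forms, which leaves the hydroxymethyl group on the carbon beside C8 and the methyl group on the carbon beside N6. Now path 1, `Cl[C:8]#[N+:1][N-:6]c1ccccc1.C/[CH:5]=[CH:2]/CO>>C[C@H:5]1[C:8](Cl)=[N:1][N:6](c2ccccc2)[C@@H:2]1CO`. Here C8-C5 forms and N6-C2 forms, which puts the methyl group beside C8 and the hydroxymethyl group beside N6. On both paths C2-C5 drops to a single bond and N1-C8 drops from a triple to a double bond, while the chlorine stays on C8 and the phenyl ring stays on N6.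

If you had only the drawing, which pairing would you pick? The forecaster reasoned that the chlorine would make C8 the electrophilic end. It reasoned that the methyl group on C5 should be the stronger donor, and that the filled orbital of the alkene should be largest on C2. The forecaster argued that C8 should pair with C2 for the best overlap. It thought that the phenyl ring on N6 would meet the small methyl group on C5 with less trouble than the hydroxymethyl group on C2. The forecaster expected that path 2 would have the lower barrier, and it guessed a figure for the gap.

The setting, unless another is named: electronic energy, ωB97M-V/def2-TZVP//B3LYP-D3(BJ)/def2-SVP, the gas phase, with a barrier measured from the separated molecules. Concerning the order of the two paths, the blind forecast that path 2 would have the lower barrier does not hold: the barrier in electronic energy above the separated molecules at ωB97M-V/def2-TZVP//B3LYP-D3(BJ)/def2-SVP in the gas phase on path 2, 2.8 kcal/mol, is higher than that on path 1, 0.2 kcal/mol. The blind forecast of 1.5 kcal/mol for the gap by which path 2 would lie below the other, both barriers taken in electronic energy above the separated molecules at ωB97M-V/def2-TZVP//B3LYP-D3(BJ)/def2-SVP in the gas phase, came out 4.1 kcal/mol too large.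

Where does that leave the two paths? Path 1 is favoured over path 2, of the paths computed. In the calculation, the barrier in electronic energy above the separated molecules at ωB97M-V/def2-TZVP//B3LYP-D3(BJ)/def2-SVP in the gas phase of path 2 lies 2.6 kcal/mol above that of path 1.

What do the two saddle points look like? Bond orders are Wiberg bond orders in the IAO basis, at B3LYP-D3(BJ)/def2-SVP. The optimised structure on path 2 has C8-C2 at 2.34 Å and N6-C5 at 2.51 Å at the transition state of path 2. How far have those bonds come? Bond by bond, C8-C2 has made 23% of its change in bond order, and N6-C5 has made 17% of its change in bond order. Turn now to path 1, where you find C8-C5 at 2.39 Å and N6-C2 at 2.61 Å at the transition state of path 1. Again bond by bond, C8-C5 has made 20% of its change in bond order, and N6-C2 has made 14% of its change in bond order. And the position along the path? The transition state is early in both paths.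

What about the two products? The reaction energy in electronic energy between the separate, relaxed molecules of the two sides at ωB97M-V/def2-TZVP//B3LYP-D3(BJ)/def2-SVP in the gas phase on path 2, -78.3 kcal/mol, is higher than that on path 1, -79.4 kcal/mol.

Finally, look at one other pair of barriers: the barrier in electronic energy above the separated molecules at B3LYP-D3(BJ)/def2-SVP in the gas phase on path 1, -6.6 kcal/mol, is lower than that on path 2, -2.3 kcal/mol.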